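`C/[N+:3]([CH2-:6])=[CH:9]/[C:7](C)=O.CC(C)[C:5]#[CH:10]`

What does it change in this ring closure when the group on C5 of the alkyne is a methoxy group and not an isopropyl group?

Start with the drawing. The isopropyl member runs `C/[N+:3]([CH2-:6])=[CH:9]/[C:7](C)=O.CC(C)[C:5]#[CH:10]>>CC(C)[C:5]1=[CH:10][C@@H:9]([C:7](C)=O)[N:3](C)[CH2:6]1`. The first partner, `[CH2-:6]/[N+:3](C)=[CH:9]\[C:7](C)=[O:1]`, carries an acetyl group on C9 and a methyl group on N3, and its other end, C6, is a bare methylene. The second partner, `[CH:10]#[C:5]C(C)C`, is a terminal alkyne: C10 bears a hydrogen and C5 bears the isopropyl group. Two bonds form, C9-C10 and C6-C5, and a ring closes through N3. The methoxy member has the same first partner, and its alkyne is `[CH:10]#[C:5]OC`. The group that varies stands on C5, an atom that gains a bond.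

The forecaster reasoned that the acetyl group would pull charge out of the first partner and leave C9 as its electrophilic end, but probably mistook the end: the acetyl group stabilises negative charge on C9, so the electrophilic end is more likely C6. A methoxy group on C5 should push electron density onto C10 and leave C5 electron-poor. The forecaster reasoned that both new bonds could then form with strong charge transfer. An isopropyl group was thought to do much less. The forecaster concluded that the methoxy member would have the lower barrier, and it guessed a figure for the gap.

The level is ωB97M-V/def2-TZVP//B3LYP-D3(BJ)/def2-SVP in the gas phase, the energies are given in electronic energy and a barrier is counted from the separated molecules, unless something else is named. As to the direction, the blind forecast that the methoxy member would have the lower barrier holds: the barrier in electronic energy above the separated molecules at ωB97M-V/def2-TZVP//B3LYP-D3(BJ)/def2-SVP in the gas phase for the methoxy member, 5.7 kcal/mol, is lower than that for the isopropyl member, 7.2 kcal/mol. The blind forecast of 3.0 kcal/mol for the gap by which the methoxy member would lie below the other, both barriers taken in electronic energy above the separated molecules at ωB97M-V/def2-TZVP//B3LYP-D3(BJ)/def2-SVP in the gas phase, came out 1.5 kcal/mol too large, which counts as a hit. Going from one member to the other, the barrier in electronic energy above the separated molecules at ωB97M-V/def2-TZVP//B3LYP-D3(BJ)/def2-SVP in the gas phase of the isopropyl member lies 1.5 kcal/mol above that of the methoxy member.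

Now look inside each transition state. Bond orders are Wiberg bond orders in the IAO basis and charges are IAO charges, at B3LYP-D3(BJ)/def2-SVP. The transition state is early in both members, and the two members are about the same in the mean share of their change in bond order that the two forming bonds have made, the charge on C9 and the charge on C6, all at the transition state. How evenly do the two forming bonds change? On that count, the synchronicity at the transition state of the methoxy member, 0.77, is smaller than that at the transition state of the isopropyl member, 0.84.

Next, the end of the step. Here the reaction energy in electronic energy between the separate, relaxed molecules of the two sides at ωB97M-V/def2-TZVP//B3LYP-D3(BJ)/def2-SVP in the gas phase for the methoxy member, -82.5 kcal/mol, is lower than that for the isopropyl member, -70.8 kcal/mol.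

The varied group stands on C5, and the charge on that atom is the next thing to read: the charge on C5 at the transition state of the isopropyl member, -0.06 e, is more negative than that at the transition state of the methoxy member, 0.12 e. Its neighbour in the alkyne, the carbon that meets C9, comes then: the charge on C10 at the transition state of the methoxy member, -0.35 e, is more negative than that at the transition state of the isopropyl member, -0.25 e.

Does the charge on C10 go along with the barrier in this pair?

In this pair the lower barrier in electronic energy above the separated molecules at ωB97M-V/def2-TZVP//B3LYP-D3(BJ)/def2-SVP in the gas phase goes with the more negative charge on C10 at the transition state.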